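Which atoms join and which bonds change in the step `c1ccc([C:5](=[O:4])[N-:7][N+:8]#[C:9]c2ccccc2)cc1>>c1ccc(-[c:5]2[o:4][c:9](-c3ccccc3)[n:8][n:7]2)cc1`, and what does the calculation give for it? In the reactant `[O:4]=[C:5]([N-:7][N+:8]#[C:9]c1ccccc1)c1ccccc1`, a phenyl group sits on C5, the carbon of the carbonyl group, and a second phenyl group sits on C9, at the other end of the chain. C5 is also bonded to N7, which bears the formal negative charge. N7 is bonded to N8, which bears the formal positive charge, and N8 is tied to C9 by a triple bond. The product `c1ccc(-c2nnc(-c3ccccc3)o2)cc1` has a phenyl group on each of its two ring carbons and carries no formal charge on any atom as drawn. The step drawn here, read from left to right, is a ring closure of an N-acyl nitrile imine to a 1,3,4-oxadiazole.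

The chain O4, C5, N7, N8, C9 has five atoms, with O4 and C9 as its two ends. The new bond on the product side is C9-O4, which closes a five-membered ring. The drawing shows no bond that is gone. C9 now has three neighbours: N8, O4 and the carbon of its phenyl group. O4 has two neighbours, C5 and C9. Written with localised double bonds, the ring shows three further changes. C5-O4, a double bond in the reactant, drops to a single bond. N7-C5 rises to a double bond. C9-N8, a triple bond in the reactant, drops to a double bond. The formal charges on N7 and N8 are gone on the product side.

The geometries come from B3LYP-D3(BJ)/def2-SVP and stay the same at both levels; electronic energies in the gas phase are used throughout; each reaction energy is taken between the reactant and the product, each at its lowest located minimum. For this step the calculation gives a reaction energy of -31.2 kcal/mol at B3LYP/def2-SVP and of -32.2 kcal/mol at B3LYP-D3(BJ)/def2-SVP; the shift is -1.0 kcal/mol. Over 134 counted steps of this class, the median shift is -0.9 kcal/mol, with eight of ten between -1.0 kcal/mol and -0.5 kcal/mol; this step, one of those counted, lies at the lower end of that span. With a further step of this class in hand, take 0.9 kcal/mol off the value at B3LYP/def2-SVP, and the result estimates its reaction energy at B3LYP-D3(BJ)/def2-SVP, with a margin of 0.4 kcal/mol, as far as that span reaches from the median; that margin is on the change of level alone. For this step the rule yields -31.2 kcal/mol less 0.9 kcal/mol, that is -32.1 kcal/mol, against -32.2 kcal/mol at B3LYP-D3(BJ)/def2-SVP; 0.1 kcal/mol apart, inside the margin. With the geometries unchanged, a better level, ωB97M-V/def2-TZVP, gives this step a reaction energy of -40.8 kcal/mol.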